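`C[CH:1](C)[C:7](N)=[O:8].[H][H]`

C7 carries the amino group and the doubly bonded oxygen O8, and its neighbour C1 carries two methyl groups and the hydrogen H1. The other partner is dihydrogen, with its atoms Ha and Hb. Drawn out, the reaction is `C[CH:1](C)[C:7](N)=[O:8].[H][H]>>C[CH:1](C)[CH:7](N)[OH:8]`. Three bonds form: C1-Hb, O8-Ha and C7-H1. Two bonds break: Ha-Hb and C1-H1. C7-O8 drops to a single bond. The transition state has the reacting atoms in a ring of six atoms.

What would one expect from these structures? The forecaster reasoned that the organic framework alone would have to cleave the hydrogen molecule. It judged that the strong nonpolar Ha-Hb bond would make the uptake costly. It mistook the amide carbonyl, which is strongly polarized though weakly electrophilic, for a weakly polarized one and argued from this that the carbonyl would accept a hydride poorly, and it expected the shift of H1 from C1 to C7 to be demanding too. The forecaster pictured Ha-Hb polarizing and stretching before anything else. Ha would move toward O8 and would leave a hydride-like Hb near C1. Only then would H1 leave C1 for C7 as Hb took its place. The forecaster concluded that O8-Ha would change earlier than C1-H1. It expected a late transition state that would resemble the product and would have O8-Ha largely made. It also expected the path to run in two stages.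

How are the numbers to be read? Energies are given in electronic energy at B3LYP-D3(BJ)/def2-SVP in the gas phase, unless something else is named, and a barrier is counted from the complex of the two partners. Bond orders are Wiberg bond orders in the IAO basis.

Where do H1 and its neighbours C1 and C7 stand on the climb? At 25% of the stretch of the path in which the bonds change the electronic energy at B3LYP-D3(BJ)/def2-SVP in the gas phase is 66.7 kcal/mol above the complex of the two partners, with C1-Hb at 2.41 Å (bond order 0.02), O8-Ha at 1.89 Å (0.04), C7-H1 at 1.37 Å (0.31), Ha-Hb at 0.76 Å (0.94), C1-H1 at 1.37 Å (0.56).

Does the path break into stages? The blind forecast that the path would run in two stages does not hold: the path has a single stage.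

In what sequence do O8-Ha and C1-H1 change? The forecast that O8-Ha would change before C1-H1 along the path does not hold: along the path O8-Ha lags behind C1-H1. C1-H1 is half changed at 31% of the stretch of the path in which the bonds change, and O8-Ha is half changed at 73% of that stretch. Turning to Ha-Hb, along the path C1-H1 changes before Ha-Hb, and along the path C7-H1 changes before Ha-Hb. The forecast that Ha-Hb would stretch before anything else therefore does not hold.

Where does the transition state lie? The transition state comes at 58% of the stretch of the path in which the bonds change. The blind forecast that the transition state would be late does not hold: the several forming and breaking bonds have made 46% of their change in bond order at the transition state, on average: by that measure (under 40% early, over 60% late) it is central; where it lies on the way, in per cent of the stretch, is another measure. Around Ha, at the transition state, Ha-Hb and O8-Ha are about equally far along.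

How high is this saddle point? The calculation gives an 89.3 kcal/mol barrier in electronic energy above the complex of the two partners at ωB97M-V/def2-TZVP//B3LYP-D3(BJ)/def2-SVP in the gas phase. The path itself shows an 85.6 kcal/mol barrier in electronic energy above the complex of the two partners at B3LYP-D3(BJ)/def2-SVP in the gas phase. The blind forecast of 95.0 kcal/mol for the barrier in electronic energy above the complex of the two partners at B3LYP-D3(BJ)/def2-SVP in the gas phase came out 9.4 kcal/mol too high.

How do Ha and Hb stand beyond the saddle point? At 74% of the stretch of the path in which the bonds change the electronic energy at B3LYP-D3(BJ)/def2-SVP in the gas phase is 79.8 kcal/mol above the complex of the two partners, with C1-Hb at 1.84 Å (bond order 0.39), O8-Ha at 1.33 Å (0.45), C7-H1 at 1.13 Å (0.81), Ha-Hb at 1.00 Å (0.45), C1-H1 at 1.91 Å (0.07). The point at 74% of that stretch is not the path's end: its energy stands 82.1 kcal/mol above the minimum at the product end of the path. The step comes out with a -2.3 kcal/mol reaction energy in electronic energy between the minima at the two ends of the path at B3LYP-D3(BJ)/def2-SVP in the gas phase.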